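The bonds to be made and broken stand in the labels of `COC(=O)[C@@H]1C[C@@H:8]2[N:7]=[N:3][C@H:2]1[CH:9]=[N:6]2>>COC(=O)[C@@H]1C[CH:8]=[N:6][CH:9]=[CH:2]1.[N:3]#[N:7]`. Two bonds break, C2-N3 and N7-C8. No pair of atoms that lie apart in the reactant becomes bonded; what is made here is bond order. C2-C9 rises to a double bond, C8-N6 rises to a double bond and N3-N7 rises to a triple bond, while N6-C9 drops to a single bond. The reactant is a bicycle with C2 and C8 as its bridgeheads, and three bridges of two atoms each join them: N3 with N7, C9 with N6, and the ester-bearing carbon with a methylene carbon. Once N3 and N7 have left, the six remaining ring atoms make up the ring of the product, and the ester group stays on its carbon. As drawn, from left to right, this step is a retro-Diels-Alder loss of dinitrogen from the bicyclic adduct of an azine and an alkene.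

The saddle point of this step and the minima on both sides were optimised at B3LYP-D3(BJ)/def2-SVP in the gas phase, and every other level in this discussion is a single point on those structures. How high is the barrier at the level of the geometry? What does each other level do to that number? And what becomes of the reaction energy from level to level? Barriers are counted from the reactant at its lowest located minimum; unless something else is named they are given in electronic energy, in the gas phase, at B3LYP-D3(BJ)/def2-SVP.

Begin with the level that changes the basis set alone. In the calculation, set against B3LYP-D3(BJ)/def2-SVP, B3LYP-D3(BJ)/def2-TZVP//B3LYP-D3(BJ)/def2-SVP lowers the barrier, counted from the reactant at its lowest located minimum, by 1.2 kcal/mol, both in electronic energy in the gas phase. The next level keeps the basis set of that one and changes the density functional. Computed the same way, set against B3LYP-D3(BJ)/def2-SVP, PBE0-D3(BJ)/def2-TZVP//B3LYP-D3(BJ)/def2-SVP raises the barrier, counted from the reactant at its lowest located minimum, by 2.8 kcal/mol, both in electronic energy in the gas phase. Two levels remain, and they share a basis set of their own. On those structures, set against B3LYP-D3(BJ)/def2-SVP, M06-2X/6-311+G(d,p)//B3LYP-D3(BJ)/def2-SVP raises the barrier, counted from the reactant at its lowest located minimum, by 2.3 kcal/mol, both in electronic energy in the gas phase. For this saddle point, set against B3LYP-D3(BJ)/def2-SVP, ωB97X-D/6-311+G(d,p)//B3LYP-D3(BJ)/def2-SVP raises the barrier, counted from the reactant at its lowest located minimum, by 3.9 kcal/mol, both in electronic energy in the gas phase.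

Now the barriers themselves, in the same order, with the level of the geometry at the head of the list. The starting point is a barrier of 7.4 kcal/mol in electronic energy above the reactant at its lowest located minimum at B3LYP-D3(BJ)/def2-SVP in the gas phase. The calculation then gives a barrier of 6.2 kcal/mol in electronic energy above the reactant at its lowest located minimum at B3LYP-D3(BJ)/def2-TZVP//B3LYP-D3(BJ)/def2-SVP in the gas phase. Next comes a barrier of 10.2 kcal/mol in electronic energy above the reactant at its lowest located minimum at PBE0-D3(BJ)/def2-TZVP//B3LYP-D3(BJ)/def2-SVP in the gas phase. The step then has a barrier of 9.7 kcal/mol in electronic energy above the reactant at its lowest located minimum at M06-2X/6-311+G(d,p)//B3LYP-D3(BJ)/def2-SVP in the gas phase. The list closes with a barrier of 11.3 kcal/mol in electronic energy above the reactant at its lowest located minimum at ωB97X-D/6-311+G(d,p)//B3LYP-D3(BJ)/def2-SVP in the gas phase.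

There remains the other end of the step, where the six-membered ring and dinitrogen stand apart, set against the bicycle, and the levels come once more in the same order. For the step as drawn, the calculation arrives at a -30.5 kcal/mol reaction energy in electronic energy between the separate, relaxed molecules of the two sides at B3LYP-D3(BJ)/def2-SVP in the gas phase. Next in the list stands a -36.4 kcal/mol reaction energy in electronic energy between the separate, relaxed molecules of the two sides at B3LYP-D3(BJ)/def2-TZVP//B3LYP-D3(BJ)/def2-SVP in the gas phase. Then comes a -26.2 kcal/mol reaction energy in electronic energy between the separate, relaxed molecules of the two sides at PBE0-D3(BJ)/def2-TZVP//B3LYP-D3(BJ)/def2-SVP in the gas phase. The step then has a -34.1 kcal/mol reaction energy in electronic energy between the separate, relaxed molecules of the two sides at M06-2X/6-311+G(d,p)//B3LYP-D3(BJ)/def2-SVP in the gas phase. The list closes with a -32.8 kcal/mol reaction energy in electronic energy between the separate, relaxed molecules of the two sides at ωB97X-D/6-311+G(d,p)//B3LYP-D3(BJ)/def2-SVP in the gas phase.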